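Take the reactant end of the path, where every bond still stands as drawn, and read the whole step from there: `C[C@@]1(C=O)C[C@H:1]2[N:5]=[N:9][C@:3]1(C)[N:2]=[N:6]2>>C[C@@]1(C=O)C[CH:1]=[N:5][N:9]=[C:3]1C.[N:6]#[N:2]`.

The step drawn here, read from left to right, is a retro-Diels-Alder loss of dinitrogen from the bicyclic adduct of an azine and an alkene.

On the left stands a single molecule, `C[C@@]1(C=O)C[C@H:1]2[N:5]=[N:9][C@:3]1(C)[N:2]=[N:6]2`, with two bridgehead carbons, C1 and C3. Three bridges of two atoms each run between them. One bridge is N5 and N9, joined by a double bond. Another is N2 and N6, also joined by a double bond. The remaining bridge is all carbon: a methylene group on C1, then a quaternary carbon bonded to C3. Any two bridges close a six-membered ring, so the bicycle holds three such rings, and the ring made by the two nitrogen bridges has four nitrogens and two carbons.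

Now the groups at the atoms that take part. C1 bears one hydrogen, and its neighbour in the carbon bridge is the methylene group. C3 bears a methyl group, and its neighbour in the carbon bridge is the quaternary carbon, which bears another methyl group and an aldehyde group. So the two bridgeheads differ as drawn: N2 is bonded to the carbon with the methyl group, and N6 to the carbon with the hydrogen.

Two bonds break, C3-N2 and N6-C1, and these are the two bonds that tie the N2 and N6 bridge to the rest of the molecule. No atoms that were apart become bonded. With both of those bonds gone, N2 and N6 leave as dinitrogen, `[N:6]#[N:2]`, and N2-N6 rises to a triple bond. The atoms left behind rearrange their bonding along one chain: C3-N9 rises to a double bond, C1-N5 rises to a double bond, and N5-N9 drops to a single bond.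

What remains is `C[C:3]1=[N:9][N:5]=[CH:1]C[C@@]1(C)C=O`, one six-membered ring made of C1, N5, N9, C3, the quaternary carbon and the methylene carbon. C1 keeps its hydrogen and C3 keeps its methyl group. The quaternary carbon keeps its four bonds as they were, with its methyl and aldehyde groups in place.

How far a bond has come means the share that it has made of its change in Wiberg bond order between the path's two ends; energies are electronic, at B3LYP-D3(BJ)/def2-SVP, in the gas phase, counted from the minimum at the reactant end of the path. 9.5 kcal/mol is the barrier, -36.2 kcal/mol the reaction energy. At the saddle point C3-N2 measures 1.84 Å (bond order 0.54) and N6-C1 measures 1.79 Å (bond order 0.58). 42%: so far, on the mean, the two breaking bonds have come at the saddle point; over 376 steps of the class, computed alike, the median is 39%, and the middle eight tenths run from 36% to 42%: this step lies at the upper edge of that span, within a point of its end. Cut in two at their median reaction energy, -35.3 kcal/mol, these steps stand so: the more downhill half has its saddle points at a median of 38%, the other half at 39%: within a point of each other: in this class the two halves do not part; this step is of the more downhill half. Beside two other classes computed alike, from the most downhill on, each with its median reaction energy and the median of how far the bonds have come at its saddle points: this step's class, 376 steps: -35.3 kcal/mol, 39%; a 1,3-dipolar cycloaddition of a nitrile oxide to a carbonyl group, 72 steps: -27.9 kcal/mol, 30%; an electrocyclic ring opening of a cyclobutenone to a vinylketene, 709 steps: -1.0 kcal/mol, 59%. In this step's class the bonds have come within 3 points of the class's median in eight of ten or more of the steps: so much to allow for on a next step of the class.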